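`CC(C)=[C:3](O)[NH:9][C-:4]=[NH2+]`

Student: If I see only the drawn structures of this rearrangement, how high a barrier and what kind of transition state would I come to, and what does the calculation give?

Tutor: Let us begin with somebody who tried just that. The forecaster thought, on seeing the reactant, that the carbanion drawn beside an iminium should be viewed as a carbene centre flanked by two nitrogens. It reasoned, mistakenly, that the lone pair on C4 would be spread over both nitrogens, and that this spreading would keep the starting material in a well; in fact that lone pair stays on C4, and the carbene is stabilised by the nitrogen lone pairs donating into its empty p orbital. The forecaster pictured the alkene of the migrating group as a bridge between N9 and C4, which should ease the shift. The forecaster argued that the barrier would nevertheless be set by the stabilisation of the carbene, since part of it would have to be given up on the way to the bridged geometry. As to geometry, the forecaster expected C3 to lie roughly midway across the edge from N9 to C4. It thought that the old bond would be stretched only moderately, and that the new bond would still be long. The forecaster reasoned that the step should release much energy, and it judged that the transition state would be central.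

Now let me take you through the structures and then the numbers. The reactant is `CC(C)=[C:3](O)[NH:9][C-:4]=[NH2+]` and the product is `[H]/[N:9]=[C:4](\N)[C:3](O)=C(C)C`. C3 carries the hydroxyl group and is doubly bonded to the carbon with the two methyl groups. In the reactant C3 hangs on N9, and N9 is joined to C4. In the product C3 hangs on C4. So C3-C4 forms and C3-N9 breaks, while N9 and C4 stay joined throughout. The three reacting atoms C3, C4 and N9 make a ring of three atoms at the transition state, and the path has a single stage.

What does the ring look like? Take the new bond to start with. The optimised saddle point has a C3-C4 distance of 1.57 Å at the transition state, to be set beside a C3-C4 distance of 1.50 Å at the product end of the path. The blind forecast of 2.05 Å for C3-C4 at the transition state was 0.48 Å too long. Now the old bond. It starts from a C3-N9 distance of 1.43 Å at the reactant end of the path, and the saddle point shows a C3-N9 distance of 1.71 Å at the transition state. On this distance, the forecast of 1.70 Å for C3-N9 was 0.01 Å too short, which counts as a hit.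

How far have the two bonds come in terms of electrons? A word on conventions is needed here: charges are IAO charges and bond orders are Wiberg bond orders in the IAO basis, at B3LYP-D3(BJ)/def2-SVP. The calculation finds a bond order of 0.76 for C3-C4 at the transition state and a bond order of 0.55 for C3-N9. Measured against the two ends of the path, C3-C4 has covered 75% of the way to its product bond order, whereas C3-N9 has covered 47% of the way to its product bond order. The bond between the two atoms that stay joined shows a bond order of 1.40 for C4-N9. Putting the forming and the breaking bond on one scale, on average the two forming and breaking bonds stand at 61% of their change in bond order. Regarding the place of the saddle point on the path, the blind forecast that the transition state would be central does not hold: the transition state is late.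

You may also ask where the charge goes. The carbene carbon begins as C4 with a charge of -0.11 e at the reactant end of the path and is found as C4 with a charge of 0.06 e at the transition state. The nitrogen begins as N9 with a charge of -0.25 e at the reactant end of the path and is found as N9 with a charge of -0.37 e at the transition state.

That leaves the energies, and again a convention comes before them: energies are given in electronic energy at ωB97M-V/def2-TZVP//B3LYP-D3(BJ)/def2-SVP in the gas phase, unless something else is named, and a barrier is counted from the minimum at the reactant end of the path. Between the two minima the computed result is a reaction energy of -23.1 kcal/mol in electronic energy between the minima at the two ends of the path at ωB97M-V/def2-TZVP//B3LYP-D3(BJ)/def2-SVP in the gas phase. For the climb there are several functionals to look at. One of them yields a barrier of 51.6 kcal/mol in electronic energy above the minimum at the reactant end of the path at B3LYP-D3(BJ)/def2-SVP in the gas phase. Another yields a barrier of 50.9 kcal/mol in electronic energy above the minimum at the reactant end of the path at M06-2X/def2-TZVP//B3LYP-D3(BJ)/def2-SVP in the gas phase. The reference functional yields a barrier of 52.2 kcal/mol in electronic energy above the minimum at the reactant end of the path at ωB97M-V/def2-TZVP//B3LYP-D3(BJ)/def2-SVP in the gas phase. The blind forecast of 28.0 kcal/mol for the barrier in electronic energy above the minimum at the reactant end of the path at ωB97M-V/def2-TZVP//B3LYP-D3(BJ)/def2-SVP in the gas phase was 24.2 kcal/mol too low.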